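Let us put the step on the board: `C/[CH:8]=[CH:3]\CO.FC(F)(F)[C:5](=[O:7])[O:10][OH:6]>>C[C@@H:8]1[C@H:3](CO)[O:6]1.FC(F)(F)[C:5]([OH:7])=[O:10]`. We start with the groups. C8 carries a methyl group and C3 carries a hydroxymethyl group, and C8 and C3 share the double bond of the alkene. In the other molecule C5 carries the trifluoromethyl group, a double bond to O7 and a single bond to O10, and the chain runs on through O10 and O6 to H6.

The step drawn here, read from left to right, is an epoxidation of an alkene by a peracid (the Prilezhaev reaction).

Now we follow the atoms. C8-O6 forms and C3-O6 forms, so O6 ends up in a ring with C8 and C3. O6-O10 breaks, O6-H6 breaks, and H6-O7 forms. C8-C3 drops to a single bond, C5-O7 drops to a single bond, and O10-C5 rises to a double bond. So the alkene leaves as the epoxide `C[C@H]1O[C@H]1CO` and the peracid leaves as the carboxylic acid `O=C(O)C(F)(F)F`.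

How high should this climb be? The forecaster reasoned that the trifluoromethyl group would make O6 more electrophilic and O6-O10 weaker. It expected the methyl and hydroxymethyl groups to make the alkene more nucleophilic. It argued that the free hydroxyl group could also stabilise the transition state a little. The forecaster concluded that the barrier should be lower than for an alkyl peracid.

And the energy of the whole step? The forecaster reasoned that a weak oxygen-oxygen bond and the carbon-carbon pi bond would be traded for two carbon-oxygen bonds in a three-membered ring. It expected the change from peracid to carboxylic acid to add to the gain, and it expected the ring to take some back.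

Now we want numbers, and we fix what they mean: barriers are counted from the separated molecules; unless something else is named they are given in electronic energy, in the gas phase, at ωB97M-V/def2-TZVP//B3LYP-D3(BJ)/def2-SVP. The saddle point comes out with a barrier in electronic energy above the separated molecules at ωB97M-V/def2-TZVP//B3LYP-D3(BJ)/def2-SVP in the gas phase that comes to 13.6 kcal/mol. On the height of this saddle point, the blind forecast of 10.0 kcal/mol for the barrier in electronic energy above the separated molecules at ωB97M-V/def2-TZVP//B3LYP-D3(BJ)/def2-SVP in the gas phase lies 3.6 kcal/mol under the calculated value.

The same saddle point carries other values once we change the level of theory and keep the geometries. On the geometries optimised at B3LYP-D3(BJ)/def2-SVP, the saddle point's and those of the minima on both sides, the barrier in electronic energy above the separated molecules in the gas phase comes to 2.7 kcal/mol at B3LYP-D3(BJ)/def2-SVP, 14.1 kcal/mol at M06-2X/6-311+G(d,p), 9.8 kcal/mol at ωB97X-D/6-311+G(d,p), 12.6 kcal/mol at ωB97X-D/def2-SVP and 13.6 kcal/mol at ωB97M-V/def2-TZVP. We read the differences one at a time. For the first of these, going from B3LYP-D3(BJ)/def2-SVP to M06-2X/6-311+G(d,p)//B3LYP-D3(BJ)/def2-SVP, in electronic energy in the gas phase, raises the barrier, counted from the separated molecules, by 11.4 kcal/mol. Taking the next, going from B3LYP-D3(BJ)/def2-SVP to ωB97X-D/6-311+G(d,p)//B3LYP-D3(BJ)/def2-SVP, in electronic energy in the gas phase, raises the barrier, counted from the separated molecules, by 7.2 kcal/mol. And for the last pair on the board, going from B3LYP-D3(BJ)/def2-SVP to ωB97X-D/def2-SVP//B3LYP-D3(BJ)/def2-SVP, in electronic energy in the gas phase, raises the barrier, counted from the separated molecules, by 9.9 kcal/mol.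

Now we turn to where the step leads. The path closes with a reaction energy in electronic energy between the minima at the two ends of the path at ωB97M-V/def2-TZVP//B3LYP-D3(BJ)/def2-SVP in the gas phase that comes to -62.1 kcal/mol. The calculation also reaches a reaction energy in electronic energy between the minima at the two ends of the path at B3LYP-D3(BJ)/def2-SVP in the gas phase that comes to -61.6 kcal/mol. The products yield a reaction energy in electronic energy between the separate, relaxed molecules of the two sides at ωB97M-V/def2-TZVP//B3LYP-D3(BJ)/def2-SVP in the gas phase that comes to -57.4 kcal/mol. The blind forecast of -52.0 kcal/mol for the reaction energy in electronic energy between the separate, relaxed molecules of the two sides at ωB97M-V/def2-TZVP//B3LYP-D3(BJ)/def2-SVP in the gas phase lies 5.4 kcal/mol over the calculated value.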